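The methylseleno member: `C/[N:4]=[N+:2](\C)[N-:5]C.C[Se][CH:6]=[CH2:7]>>C[Se][C@H:6]1[N:5](C)[N:2](C)[N:4](C)[CH2:7]1`. The methyl member: `C/[N:4]=[N+:2](\C)[N-:5]C.C[CH:6]=[CH2:7]>>C[N:4]1[N:2](C)[N:5](C)[C@H:6](C)[CH2:7]1`. The pair shown is made of two reactions of a single class: each time, from left to right as drawn, a 1,3-dipolar cycloaddition of an azimine to an alkene.

Both members start from the same azimine, a chain of three nitrogens, N4, N2 and N5, each with a methyl on it. As drawn, N4 is double-bonded to N2, N2 carries the plus charge and N5 the minus charge. The partner on the left-hand side of each reaction is an alkene with one group on it, C6 and C7 being joined by the double bond and C7 a bare methylene end. On the right-hand side of each reaction stands one molecule with a saturated ring of five atoms: N4, N2, N5, C6 and C7. The new bonds are N4-C7 and N5-C6. N4-N2 drops to a single bond, and so does C7-C6; the two formal charges are gone from the drawing. The one change from member to member is the group on C6. In the methylseleno member, selenium is attached directly to C6 and bears a methyl. In the methyl member, a methyl group is attached directly to C6. In both, the group stands on an atom whose bonds change: on the left-hand side on the alkene carbon C6, on the right-hand side on the ring carbon bonded to N5 and C7.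

The four numbers rest on the structures optimised at B3LYP-D3(BJ)/def2-SVP; a difference of 1.0 kcal/mol or less is too close to call; above that, the lower reaction energy is the more negative or less positive one; either member's reaction energy is a difference between the separate, relaxed molecules of the two sides: right-hand side less left-hand side; only the level changes; the reaction energies stay electronic and in the gas phase. At B3LYP-D3(BJ)/def2-SVP the methylseleno member shows a reaction energy of -32.1 kcal/mol, the methyl member one of -28.8 kcal/mol: the methylseleno member is lower in reaction energy by 3.3 kcal/mol. The reaction energies at ωB97M-V/def2-TZVP are -34.6 kcal/mol (the methylseleno member) and -32.5 kcal/mol (the methyl member); the methylseleno member's reaction energy is the lower of the two, by 2.1 kcal/mol. The methyl member's reaction energy less the methylseleno member's equals the energy of an exchange on paper, in which the methyl member's reaction runs forwards and the methylseleno member's backwards. From B3LYP-D3(BJ)/def2-SVP to ωB97M-V/def2-TZVP, -2.5 kcal/mol is the shift of the methylseleno member's reaction energy and -3.7 kcal/mol that of the methyl member's; that takes the difference from +3.3 kcal/mol to +2.1 kcal/mol: a change of 1.2 kcal/mol. In this class, where 300 pairs of 222 reactions are counted, the median shift of a reaction energy is 1.4 kcal/mol in size, the median change of a difference 0.8 kcal/mol; eight in ten differences change by 1.4 kcal/mol or less; ranking is possible at B3LYP-D3(BJ)/def2-SVP for 235 pairs: at ωB97M-V/def2-TZVP the ranking comes out the same in 214, opposite in none, too close to call in 21; the pairs counted for the class include this pair. In the case of one more pair from this class, the difference at ωB97M-V/def2-TZVP can be put equal to the one at B3LYP-D3(BJ)/def2-SVP, a rule that is off by 1.4 kcal/mol or less eight times out of ten; the lower member stays the lower in 214 of 235 pairs that can be ranked; for a single reaction energy the median shift is 1.4 kcal/mol: above a difference's 0.8 kcal/mol, yet under twice that; whether either level is right in itself, these counts do not say. This pair: a change of 1.2 kcal/mol in the difference, within the 1.4 kcal/mol that covers eight pairs in ten; and the methylseleno member keeps the lower reaction energy from B3LYP-D3(BJ)/def2-SVP to ωB97M-V/def2-TZVP.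

How often such an estimate holds was counted on some computed cases of the class; for further cases it may hold less often.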